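Both reactions join a substituted ketene to an alkyne, and the drawn structures place every group at once. The methoxymethyl member runs as `COC[C:6](=[C:1]=[O:8])[C:4](C)=[O:5].C[C:10]#[CH:3]>>COC[c:6]1[c:1](=[O:8])[cH:3][c:10](C)[o:5][c:4]1C`. In `COC[C:6](=[C:1]=[O:8])[C:4](C)=[O:5]`, C6 stands between C1, the ketene carbon that carries O8, and C4, the carbonyl carbon that carries O5 and a methyl group. The alkyne `[CH:3]#[C:10]C` brings C3, its terminal carbon, and C10, which bears a methyl group. Two bonds form, O5-C10 and C1-C3, so the chain O5, C4, C6, C1 is closed over the two alkyne carbons. The product `COC[c:6]1[c:4](C)[o:5][c:10](C)[cH:3][c:1]1=[O:8]` holds a six-membered ring. The propyl member starts from `CCC[C:6](=[C:1]=[O:8])[C:4](C)=[O:5]` and meets the same alkyne. The one change is the group on C6: a methoxymethyl group in one member, a propyl group in the other. C6 is not one of the atoms that forms a new bond, but it is bonded directly to C1, which is one, and to C4, which carries O5. Both groups reach C6 through a methylene carbon, and the ether oxygen of the methoxymethyl group stands one carbon beyond it.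

The forecaster reasoned that the barrier would respond mainly to how electron-poor the four-atom unit is. It expected a propyl chain to donate weakly through its sigma bonds. The forecaster thought that the ether oxygen would withdraw inductively and could not donate across the saturated carbon. It reasoned that C1 and the whole unit should therefore be slightly more electron-poor in the methoxymethyl member. It argued that this should narrow the gap between the donor orbital of the alkyne and the acceptor orbital of the ketene partner. The forecaster expected the effect to be attenuated by the bonds between that oxygen and C1. It concluded that the methoxymethyl member would have the lower barrier.

The level is ωB97M-V/def2-TZVP//B3LYP-D3(BJ)/def2-SVP in the gas phase and the energies are given in electronic energy, unless something else is named; a barrier is counted from the separated molecules. The blind forecast that the methoxymethyl member would have the lower barrier holds: the barrier in electronic energy above the separated molecules at ωB97M-V/def2-TZVP//B3LYP-D3(BJ)/def2-SVP in the gas phase for the propyl member, 22.6 kcal/mol, is higher than that for the methoxymethyl member, 20.3 kcal/mol. The barrier in electronic energy above the separated molecules at ωB97M-V/def2-TZVP//B3LYP-D3(BJ)/def2-SVP in the gas phase of the propyl member lies 2.3 kcal/mol above that of the methoxymethyl member. As to the size of that gap, the blind forecast of 1.2 kcal/mol for the gap by which the methoxymethyl member would lie below the other, both barriers taken in electronic energy above the separated molecules at ωB97M-V/def2-TZVP//B3LYP-D3(BJ)/def2-SVP in the gas phase, came out 1.1 kcal/mol too small, which counts as a hit.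

C6 carries the change and C1 is its neighbour. The bond to ask about next is C1-C3, then O5-C10. Bond orders are Wiberg bond orders in the IAO basis, at B3LYP-D3(BJ)/def2-SVP. C1-C3 is further along than O5-C10 at the transition state of the methoxymethyl member, and at the transition state of the propyl member, C1-C3 is further along than O5-C10. The transition state is early in both members. Bond by bond, the two members are about the same in the O5-C10 distance, the C1-C3 distance, the share of its change in bond order that O5-C10 has made and the share of its change in bond order that C1-C3 has made, all at the transition state. Where the step ends, the reaction energy in electronic energy between the separate, relaxed molecules of the two sides at ωB97M-V/def2-TZVP//B3LYP-D3(BJ)/def2-SVP in the gas phase for the methoxymethyl member, -59.2 kcal/mol, and that for the propyl member, -59.6 kcal/mol, are about the same. The two transition states can also be read at the level used to optimise them. The barrier in electronic energy above the separated molecules at B3LYP-D3(BJ)/def2-SVP in the gas phase for the propyl member, 16.2 kcal/mol, is higher than that for the methoxymethyl member, 13.4 kcal/mol.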